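Which bonds have to be made and broken in `N#Cc1cccc([N+:2]([CH-:6][CH:9]=[CH2:8])=[CH2:3])c1>>N#Cc1cccc([N:2]2[CH:6]=[CH:9][CH2:8][CH2:3]2)c1`? As drawn, from left to right, this step is a 1,5-electrocyclisation of a C-vinyl azomethine ylide. On the product side you find one new bond: C3-C8 forms. And which bond is gone? None is drawn as broken, and what you see instead are changes of order: N2-C3 drops to a single bond, C9-C8 drops to a single bond, and C6-C9 rises to a double bond. What is the molecule on the left? It is an open chain on a phenyl ring, with two formal charges, plus on N2 and minus on C6. The phenyl ring stands on N2 and has a cyano group meta to that nitrogen. C6 is the carbon that carries the vinyl group, C9 and C8, and it has one hydrogen, as C9 has. What sits at the atoms of the new bond? C3 carries two hydrogens and is bonded to N2; C8 carries two hydrogens and is bonded to C9. And the molecule on the right? It is neutral, with a five-membered ring that holds one nitrogen. In that ring the double bond lies at C6-C9, next to N2, and the methylene carbons C3 and C8 lie side by side. The energies are electronic, in the gas phase; only the level of the energy changes: the geometries are those of B3LYP-D3(BJ)/def2-SVP; each reaction energy is taken between the reactant and the product, each at its lowest located minimum. At M06-2X/def2-TZVP this step's reaction energy is -48.3 kcal/mol; at ωB97M-V/def2-TZVP it is -50.9 kcal/mol, a shift of -2.6 kcal/mol. Within the class, over 124 counted steps, the shift has a median of -3.5 kcal/mol, eight of ten from -4.4 kcal/mol to -2.1 kcal/mol; among those counted, this step lies inside that span. For a further step in this class, its reaction energy at M06-2X/def2-TZVP less 3.5 kcal/mol stands for the one at ωB97M-V/def2-TZVP, allowing 1.4 kcal/mol (how far the span above reaches from its median); it is the shift's spread that the margin measures: how near either level comes to the true value is another matter. On this step: -48.3 kcal/mol less 3.5 kcal/mol gives -51.8 kcal/mol; the calculation at ωB97M-V/def2-TZVP has -50.9 kcal/mol, a gap of 0.9 kcal/mol, inside the margin.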